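The reactant `C[C:5]1([C:4](N)=[CH2:8])N[C:7]1(C)[CH3:9]` is a three-membered ring made of C5, C7 and a nitrogen atom that carries one hydrogen. C5 bears a methyl group and the carbon C4, which in turn holds an amino group and the terminal methylene C8. C7 bears two methyl groups, and one of them, C9, carries the hydrogen H9 that moves. The product `C/[C:5](N[C:7](C)=[CH2:9])=[C:4](/N)[CH3:8]` is an open chain in which the ring nitrogen still joins C5 and C7.

Comparing the two drawings gives the list of changes. C9-H9 breaks and C8-H9 forms, so the hydrogen passes from the methyl group on C7 to the methylene end of the side chain. C5-C7 breaks, which opens the ring while both carbon-nitrogen bonds of the ring stay in place. C7-C9 rises to a double bond, C5-C4 rises to a double bond, and C8-C4 drops to a single bond. The atoms H9, C9, C7, C5, C4 and C8 close the ring of six atoms that the reacting atoms form at the transition state.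

Several things are left open by the drawings. Where on the path does the transition state lie? Does the hydrogen leave C9 as it arrives at C8, or is one of the two events separate from the other? How high is the barrier?

Two conventions are needed for what comes next. For the bonds, by bond order is meant the Wiberg bond order in the IAO basis, by charge the IAO charge. For the energies, unless something else is named, an energy here is an electronic energy at B3LYP-D3(BJ)/def2-SVP in the gas phase, and a barrier is counted from the minimum at the reactant end of the path.

The place to look on the reactant side of the saddle point is the hydrogen between its two carbon atoms, and beside it the carbon-carbon bond of the ring. In the computed path, at 23% of the stretch of the path in which the bonds change the electronic energy at B3LYP-D3(BJ)/def2-SVP in the gas phase is 36.2 kcal/mol above the minimum at the reactant end of the path, with C8-H9 at 1.71 Å (bond order 0.15), C9-H9 at 1.24 Å (0.78), C5-C7 at 1.71 Å (0.76).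

As for the location of the saddle point, the transition state lies at 41% of the stretch of the path in which the bonds change. By a second criterion, judged by how far the bond changes have come, the transition state is central. The climb to it comes out as a barrier of 53.8 kcal/mol in electronic energy above the minimum at the reactant end of the path at B3LYP-D3(BJ)/def2-SVP in the gas phase. A single-point calculation on the same geometries gives a barrier of 59.9 kcal/mol in electronic energy above the minimum at the reactant end of the path at ωB97M-V/def2-TZVP//B3LYP-D3(BJ)/def2-SVP in the gas phase.

The question about the two bonds to hydrogen can now be taken up. On this the calculation is clear: along the path C9-H9 and C8-H9 change together. Each has its own midpoint: C9-H9 reaches half of its change at 36% of the stretch of the path in which the bonds change, and C8-H9 reaches half of its change at 37% of that stretch. For the ring bond, C5-C7 reaches half of its change at 47% of that stretch. At the saddle point itself, at the transition state, C9-H9 is further along than C5-C7.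

What remains is the product side of the path. There the points of interest are the distance between H9 and the carbon it has left, and the separation of the two former ring carbons. Close to the end of the stretch, at 96% of the stretch of the path in which the bonds change the electronic energy at B3LYP-D3(BJ)/def2-SVP in the gas phase is 33.8 kcal/mol above the minimum at the reactant end of the path, with C8-H9 at 1.12 Å (bond order 0.90), C9-H9 at 2.29 Å (0.03), C5-C7 at 2.13 Å (0.08).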